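I start from what is drawn in `[H]/N=[C:2](\C)[CH2:4][C@@H:6](N)[OH:7]`. C2 is the imine carbon; it carries a methyl group and the methylene C4. C4 leads on to C6. C6 bears an amino group and the hydroxyl oxygen O7. So C2, C4, C6 and O7 make a chain, with O7 at one end and C2 at the other.

Now the products. One is `N[CH:6]=[CH2:4]`, which keeps C4 and C6 and the amino group. The other is `[H]/N=[C:2](\C)[OH:7]`, where O7 now sits on C2. I write down what must happen. C2-O7 forms. C4-C2 breaks. C6-O7 breaks. C6-C4 rises to a double bond. The hydroxyl group moves as a whole from C6 to C2, and the molecule splits into two fragments.

At the saddle point the reacting atoms close a ring of four atoms. I commit to that shape and move on.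

How high is the barrier? And how does the number differ when other levels are applied to the same structures? I need a convention before any energy: barriers are counted from the minimum at the reactant end of the path; unless something else is named they are given in electronic energy, in the gas phase, at B3LYP-D3(BJ)/def2-SVP.

I take the levels by name, one after another. With the geometry's own level I get a barrier of 68.6 kcal/mol in electronic energy above the minimum at the reactant end of the path at B3LYP-D3(BJ)/def2-SVP in the gas phase. Leaving out the dispersion term, the single points give a barrier of 68.9 kcal/mol in electronic energy above the minimum at the reactant end of the path at B3LYP/def2-SVP//B3LYP-D3(BJ)/def2-SVP in the gas phase. Next in my list is a barrier of 72.5 kcal/mol in electronic energy above the minimum at the reactant end of the path at M06-2X/def2-TZVP//B3LYP-D3(BJ)/def2-SVP in the gas phase. Then comes a barrier of 70.2 kcal/mol in electronic energy above the minimum at the reactant end of the path at ωB97M-V/def2-TZVP//B3LYP-D3(BJ)/def2-SVP in the gas phase.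

Now the reaction energies, same order. For the geometry's own level the calculation finds a reaction energy in electronic energy between the minima at the two ends of the path at B3LYP-D3(BJ)/def2-SVP in the gas phase that comes to 10.5 kcal/mol. I note next a reaction energy in electronic energy between the minima at the two ends of the path at B3LYP/def2-SVP//B3LYP-D3(BJ)/def2-SVP in the gas phase that comes to 8.8 kcal/mol. After that stands a reaction energy in electronic energy between the minima at the two ends of the path at M06-2X/def2-TZVP//B3LYP-D3(BJ)/def2-SVP in the gas phase that comes to 11.5 kcal/mol. The list closes with a reaction energy in electronic energy between the minima at the two ends of the path at ωB97M-V/def2-TZVP//B3LYP-D3(BJ)/def2-SVP in the gas phase that comes to 11.9 kcal/mol.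

What are the shifts against the geometry's own level? On the dispersion term: at B3LYP-D3(BJ)/def2-SVP, in electronic energy, the D3(BJ) dispersion term moves the barrier, counted from the minimum at the reactant end of the path, by 0.3 kcal/mol, which counts as about the same. Going from B3LYP-D3(BJ)/def2-SVP to M06-2X/def2-TZVP//B3LYP-D3(BJ)/def2-SVP, in electronic energy in the gas phase, raises the barrier, counted from the minimum at the reactant end of the path, by 3.9 kcal/mol. Going from B3LYP-D3(BJ)/def2-SVP to ωB97M-V/def2-TZVP//B3LYP-D3(BJ)/def2-SVP, in electronic energy in the gas phase, raises the barrier, counted from the minimum at the reactant end of the path, by 1.6 kcal/mol.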